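`C[C@H:1](c1ccoc1)[OH:9].CC(C)[CH:8]=[O:5]`

H1-C1, O9-H9, H1-C8 and H9-O5 are the bonds to find in this scheme: `C[C@H:1](c1ccoc1)[OH:9].CC(C)[CH:8]=[O:5]>>C[C:1](c1ccoc1)=[O:9].CC(C)[CH2:8][OH:5]`. As drawn, from left to right, this step is an uncatalysed transfer of two hydrogens from an alcohol to a carbonyl group.

Start with the two bottles on the left. The alcohol, `C[C@@H:1]([OH:9])c1ccoc1`, is a secondary alcohol. Its carbinol carbon C1 carries four groups: a methyl group, a furan ring, the hydroxyl oxygen O9 and the hydrogen H1. As drawn, C1 is a stereocentre. The furan is a five-membered ring with one oxygen, and the ring carbon joined to C1 has no bond to that ring oxygen. No atom of the ring carries a label, and no ring bond changes as drawn.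

The partner, `CC(C)[CH:8]=[O:5]`, is an aldehyde. Its carbonyl carbon C8 carries one hydrogen of its own, an isopropyl group and the doubly bonded oxygen O5.

Two hydrogens change owners. H1 starts on carbon and ends on carbon: H1-C1 breaks and H1-C8 forms. H9 starts on oxygen and ends on oxygen: O9-H9 breaks and H9-O5 forms. Two bonds break and two form, and all four are bonds to hydrogen. The two carbon-oxygen links stay in place but change in kind: C1-O9 rises to a double bond and C8-O5 drops to a single bond. No carbon-carbon bond changes.

On the right stand a ketone, `C[C:1](=[O:9])c1ccoc1`, and a primary alcohol, `CC(C)[CH2:8][OH:5]`. In the ketone, C1 bears the methyl group, the furan ring and a doubly bonded O9, and the stereocentre is gone. In the primary alcohol, C8 bears two hydrogens, one of them the former H1, and O5 bears the former H9.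

B3LYP-D3(BJ)/def2-SVP for energies, geometries and harmonic frequencies alike, ideal gases at 298.15 K and 1 atm each; in this class two molecules meet at the saddle point, and barriers count from the separated molecules. The Gibbs free energy of activation is the electronic barrier plus the changes in zero-point energy and thermal enthalpy, plus the entropy term, which is minus the temperature times the change in entropy. In electronic energy 16.4 kcal/mol, in free energy 25.7 kcal/mol: this reaction's correction comes to +9.3 kcal/mol. Two molecules become one unit at the saddle point, so free motion turns into vibration: the entropy term alone comes to +12.9 kcal/mol. In the 91 reactions counted for this class the median correction is +9.7 kcal/mol, four in five from +8.9 kcal/mol to +10.4 kcal/mol; here it lies inside that range. What to try on a further reaction of the class: add 9.7 kcal/mol, allow a margin of 0.8 kcal/mol; at least four cases in five stayed inside that. Here: 16.4 kcal/mol plus 9.7 kcal/mol makes 26.1 kcal/mol, against 25.7 kcal/mol computed: 0.4 kcal/mol apart, inside the margin.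

How often such an estimate holds was counted on some computed cases of the class; for further cases it may hold less often.

B3LYP-D3(BJ)/def2-SVP puts this step's electronic barrier too low: on the same geometries ωB97M-V/def2-TZVP gives 25.1 kcal/mol.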